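At the reactant end of the path stand the atoms on the left of the reaction `c1cncc(C/[C:4](=[O+:8]/[O-:2])[CH2:3]c2cccnc2)c1>>c1cncc(C/[C:4]([O:8][OH:2])=[CH:3]/c2cccnc2)c1`. The left-hand structure is a carbonyl oxide: C4 is double-bonded to O8, O8 is singly bonded to the terminal O2, and the drawing places a formal positive charge on O8 and a formal negative charge on O2. Besides O8, C4 carries two methylene carbons, and each of these bears a pyridine ring. One of the two methylene carbons is C3, and H3 is one of its two hydrogens. The other methylene group and both rings carry no labels, and their bonds stay as drawn. On the right, the former H3 is bonded to O2, which now ends a hydroperoxide group, and C3 keeps one hydrogen and its pyridine ring. The step drawn here, read from left to right, is a 1,4-shift of a hydrogen from the syn alkyl group of a carbonyl oxide to its end oxygen. At H3 the drawing shows an exchange of partners: H3-C3 breaks and H3-O2 forms. In the heavy-atom skeleton, C3-C4 rises to a double bond and C4-O8 drops to a single bond. The formal charges drawn on O8 and O2 are gone on the right.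

Three matters remain open for the calculation: the place of the transition state, the height of the barrier and the progress of the bond changes there. Unless something else is named, an energy here is an electronic energy at B3LYP-D3(BJ)/def2-SVP in the gas phase, and a barrier is counted from the minimum at the reactant end of the path. Charges are IAO charges and bond orders are Wiberg bond orders in the IAO basis.

Where does the transition state lie? The transition state comes at 36% of the stretch of the path in which the bonds change. The atom to look at there is H3, with its bonds to C3 and O2. 36% into the stretch of the path in which the bonds change, the electronic energy at B3LYP-D3(BJ)/def2-SVP in the gas phase stands at 19.7 kcal/mol above the minimum at the reactant end of the path; H3-O2 is 1.33 Å long (bond order 0.39), H3-C3 is 1.37 Å long (0.47). How high is the barrier? In the calculation this climb amounts to a 19.7 kcal/mol barrier in electronic energy above the minimum at the reactant end of the path at B3LYP-D3(BJ)/def2-SVP in the gas phase, and next to it stands a 19.0 kcal/mol barrier in electronic energy above the minimum at the reactant end of the path at ωB97M-V/def2-TZVP//B3LYP-D3(BJ)/def2-SVP in the gas phase. How far have the bond changes come at the transition state? Judged by how far the bond changes have come at the transition state, 46% on average (under 40% early, over 60% late), the transition state is central; the per cent of the stretch says where it lies on the way, which is another measure. The path runs in one stage.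

Then the bond to look at is H3-O2, with H3-C3 beside it. 93% into the stretch of the path in which the bonds change, the electronic energy at B3LYP-D3(BJ)/def2-SVP in the gas phase stands at 0.3 kcal/mol above the minimum at the reactant end of the path; H3-O2 is 0.99 Å long (bond order 0.80), H3-C3 is 2.06 Å long (0.05). The point at 93% of that stretch is not the path's end: its energy stands 12.7 kcal/mol above the minimum at the product end of the path. For the step as drawn, the calculation gives a -12.4 kcal/mol reaction energy in electronic energy between the minima at the two ends of the path at B3LYP-D3(BJ)/def2-SVP in the gas phase.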